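`C[C:9](C)=[CH:4]O.N[CH:6]=[O:8]`

Two bonds have to be made: C9-C6 forms and C4-O8 forms. Two bonds pay for them: C9-C4 drops to a single bond, and C6-O8 drops to a single bond. No bond of the drawn structures is broken outright.

Which molecules bring these atoms? The enol `C[C:9](C)=[CH:4]O` carries C9, with its two methyl groups, and C4, with the hydroxyl group. The amide `N[CH:6]=[O:8]` carries C6, with the amino group, and O8. The carbon end of one double bond meets the carbon end of the other, and C4 meets O8. The product is `C[C:9]1(C)[C@@H:6](N)[O:8][C@@H:4]1O`, a ring of three carbons and one oxygen.

What shape does the saddle point have? There the reacting atoms C9, C6, O8 and C4 form a ring of four atoms. This saddle point and the minima on both sides were optimised at B3LYP-D3(BJ)/def2-SVP; the other levels are single points on those geometries.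

How are the energies counted? In what comes next, barriers are counted from the separated molecules; unless something else is named they are given in electronic energy, in the gas phase, at B3LYP-D3(BJ)/def2-SVP.

What does it do to the barrier to go to the same method and basis set without the correction term? The answer of the calculation is that in electronic energy in the gas phase, the change from B3LYP-D3(BJ)/def2-SVP to B3LYP/def2-SVP//B3LYP-D3(BJ)/def2-SVP raises the barrier, counted from the separated molecules, by 6.0 kcal/mol.

And what does the step to the remaining level do? Here, in electronic energy in the gas phase, the change from B3LYP-D3(BJ)/def2-SVP to M06-2X/def2-TZVP//B3LYP-D3(BJ)/def2-SVP raises the barrier, counted from the separated molecules, by 2.7 kcal/mol.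

How high, then, is the barrier itself at the level of the geometry? The computed value is a barrier of 47.3 kcal/mol in electronic energy above the separated molecules at B3LYP-D3(BJ)/def2-SVP in the gas phase.

What stands beside it for the uncorrected single point? That calculation yields a barrier of 53.3 kcal/mol in electronic energy above the separated molecules at B3LYP/def2-SVP//B3LYP-D3(BJ)/def2-SVP in the gas phase.

And for the last level? The single point there comes out as a barrier of 49.9 kcal/mol in electronic energy above the separated molecules at M06-2X/def2-TZVP//B3LYP-D3(BJ)/def2-SVP in the gas phase.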